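`C[N:4](C)[CH:6](C)[N:8]=[C:1]=N`

N4-C1 is the bond to be made and C6-N4 the bond to be broken in `C[N:4](C)[CH:6](C)[N:8]=[C:1]=N>>[H]/N=[C:1](/[N:8]=[CH:6]/C)[N:4](C)C`. Sorted by what happens to the bonds, this step stands with steps that start from one molecule, from a public data set, recomputed alike, in which likewise a carbon-nitrogen bond forms, a carbon-nitrogen bond breaks, a carbon-nitrogen single bond becomes a double bond and a carbon-nitrogen double bond becomes a single bond. Of a structure only the changing bonds, and which of them have an atom in common, decide on membership; 10 non-hydrogen atoms is the largest member's size.

What does the reactant hold at these atoms? It is one open-chain molecule, a carbodiimide. C1 is the central carbon of that unit, double-bonded to N8 on one side and on the other to a terminal nitrogen bearing one hydrogen. C6 is a saturated carbon carrying N8, N4, a methyl group and one hydrogen. N4 is an amine nitrogen with two methyl groups beside its bond to C6.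

What changes between these atoms? N4 takes its two methyl groups from C6 to C1: C6-N4 breaks and N4-C1 forms. Between the same two carbons, N8-C1 drops to a single bond and C6-N8 rises to a double bond. At the saddle point, N4, C1, N8 and C6 form a ring of four atoms.

What is new in the product? C1 now bears three nitrogens, with N4 as its amino substituent, and C6 is an imine carbon carrying one hydrogen and the methyl group.

Geometries from B3LYP-D3(BJ)/def2-SVP; on them electronic energies in the gas phase, barriers from the minimum at the reactant end of the path.

-1.3 kcal/mol: by so much this step's barrier moves from B3LYP-D3(BJ)/def2-SVP, 40.9 kcal/mol, to ωB97M-V/def2-TZVP, 39.6 kcal/mol. That move has a median of -1.3 kcal/mol in its class (116 steps computed alike) and runs from -3.4 kcal/mol to +0.4 kcal/mol in eight of ten: this step lies inside that span. The class's median move, -1.3 kcal/mol, is smaller than the allowance, so it is the allowance that counts; the barrier at ωB97M-V/def2-TZVP of a next step computed alike is estimated by its barrier at B3LYP-D3(BJ)/def2-SVP with the class's median added, give or take 2.1 kcal/mol: it held in eight of ten or more of these steps. Taken as it is, this step's barrier at B3LYP-D3(BJ)/def2-SVP misses the one at ωB97M-V/def2-TZVP by 1.3 kcal/mol; the class's median added gives a sum of 39.6 kcal/mol, 0.0 kcal/mol away: within the allowance. This step belongs to the 116 steps counted.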